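One bond has to be made and one has to be broken in `C[C:7]([C:3](=[O:9])[NH:5]N)=[C:8](C)C>>C[C:7](=[C:3]=[O:9])[C:8](C)(C)[NH:5]N`: N5-C8 forms and N5-C3 breaks. Steps of two public data sets, computed anew, with the same pattern of forming, breaking and order-changing bonds between the same elements make up its class. The reactant `C[C:8](C)=[C:7](C)[C:3](=[O:9])[NH:5]N` is an open-chain hydrazide of an unsaturated acid. Its carbonyl carbon C3 holds O9 by a double bond and holds N5 and C7 by single bonds. N5 bears one hydrogen and a terminal amino group, whose nitrogen carries no label. C7 bears one methyl group and is joined to C8 by a double bond, and C8 bears two methyl groups. Neither C7 nor C8 has a hydrogen on it, and the molecule holds no ring. Reactant and product are isomers: nothing leaves, and no hydrogen changes its atom. N5 moves from C3 to C8, the alkene carbon that carries the two methyl groups, and it takes its hydrogen and its amino group along. C7-C8 drops to a single bond. C3-C7 rises to a double bond. C3-O9 is drawn as a double bond on both sides of the arrow. The product `C[C:7](=[C:3]=[O:9])[C:8](C)(C)[NH:5]N` is a ketene: C7, C3 and O9 now stand in a chain of two double bonds, C3 bears two neighbours and no nitrogen, C7 bears its methyl group and C8, and C8 bears N5 beside its two methyl groups. The chain of C3, C7 and C8 stays intact from reactant to product. In the calculation, four of the five labelled atoms form a ring at the saddle point: N5, C3, C7 and C8, with C3-O9 outside it. The geometries come from B3LYP-D3(BJ)/def2-SVP; the barriers, electronic energies in the gas phase, count from the minimum at the reactant end of the path. The barrier of this step: 55.5 kcal/mol at M06-2X/def2-TZVP; 53.8 kcal/mol at ωB97M-V/def2-TZVP; the move, -1.7 kcal/mol. In its class, 181 steps computed alike, the same change comes to -1.5 kcal/mol in the median and to between -2.2 kcal/mol and -0.9 kcal/mol in eight of ten: this step lies inside that span. The barrier at M06-2X/def2-TZVP with the class's median added came within 0.7 kcal/mol of the barrier at ωB97M-V/def2-TZVP in eight of ten or more of these steps: allow for as much on a next step of the class. For this step the sum is 54.0 kcal/mol and the barrier at ωB97M-V/def2-TZVP 53.8 kcal/mol: 0.2 kcal/mol apart, within the allowance; taken as it is, the barrier at M06-2X/def2-TZVP misses that at ωB97M-V/def2-TZVP by 1.7 kcal/mol; this step is one of the 181 steps counted.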